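As drawn, the diazo compound `COC(=O)[C:2](C#N)=[N+:1]=[N-:6]` carries a methyl ester group and a cyano group on C2, the carbon end of its three-atom unit C2, N1, N6. Its partner `[CH:3]#[C:8]C1CC1` is a terminal alkyne: C8 bears a cyclopropyl ring, C3 only a hydrogen. In the product `COC(=O)[C@:2]1(C#N)[N:1]=[N:6][CH:3]=[C:8]1C1CC1` the bonds C2-C8 and N6-C3 are new bonds, and they close a ring of five atoms in which C2 has four substituents. At the saddle point the reacting atoms form a ring of five atoms, with the ester carbonyl group s-cis to the C2-N1 bond.

The forecaster reasoned that the ester and cyano groups leave the diazo carbon poor in electrons, so that the filled orbital of the alkyne should interact mainly with the empty orbital of the diazo unit. It reasoned that the cyclopropyl group would help only mildly as a donor. Both partners were thought to be weakly activated, and the forecaster judged a plain alkyne to be a poor partner for such an addition, so it expected a demanding climb. For the reaction energy the forecaster argued that two pi bonds are traded for two sigma bonds, which should release energy. It expected that release to be limited, since the ring in its view contains a saturated carbon with two withdrawing groups.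

A convention is needed for what follows: energies are given in electronic energy at ωB97M-V/def2-TZVP//B3LYP-D3(BJ)/def2-SVP in the gas phase, unless something else is named, and a barrier is counted from the separated molecules. For this saddle point the calculation gives a 20.7 kcal/mol barrier in electronic energy above the separated molecules at ωB97M-V/def2-TZVP//B3LYP-D3(BJ)/def2-SVP in the gas phase. On the height of the climb: the blind forecast of 22.0 kcal/mol for the barrier in electronic energy above the separated molecules at ωB97M-V/def2-TZVP//B3LYP-D3(BJ)/def2-SVP in the gas phase came out 1.3 kcal/mol too high, which counts as a hit. The two sides of the step are separated by a reaction energy of -43.3 kcal/mol in electronic energy between the separate, relaxed molecules of the two sides at ωB97M-V/def2-TZVP//B3LYP-D3(BJ)/def2-SVP in the gas phase. The blind forecast of -40.0 kcal/mol for the reaction energy in electronic energy between the separate, relaxed molecules of the two sides at ωB97M-V/def2-TZVP//B3LYP-D3(BJ)/def2-SVP in the gas phase came out 3.3 kcal/mol too high.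

The same saddle point can be quoted in other kinds of energy. With vibrations included, going from electronic energy to electronic energy with zero-point energy at B3LYP-D3(BJ)/def2-SVP in the gas phase moves the barrier, counted from the separated molecules, by 0.7 kcal/mol, which counts as about the same. One kind further on, going from electronic energy to enthalpy at B3LYP-D3(BJ)/def2-SVP in the gas phase moves the barrier, counted from the separated molecules, by 0.3 kcal/mol, which counts as about the same. The next kind is the free energy, where going from electronic energy to free energy (harmonic, 1 atm) at B3LYP-D3(BJ)/def2-SVP in the gas phase raises the barrier, counted from the separated molecules, by 13.5 kcal/mol, and the computed value is a 34.2 kcal/mol barrier in free energy (harmonic, 1 atm) above the separated molecules at ωB97M-V/def2-TZVP//B3LYP-D3(BJ)/def2-SVP in the gas phase. In the treatment of low modes after Grimme, the entropy of each vibration lies between that of a harmonic oscillator and that of a free rotor, closer to the rotor the softer the vibration, while zero-point energy and enthalpy stay harmonic. Treated in this way, the step has a 35.1 kcal/mol barrier in free energy (low modes after Grimme, 1 atm) above the separated molecules at ωB97M-V/def2-TZVP//B3LYP-D3(BJ)/def2-SVP in the gas phase. With the other standard state it has a 33.2 kcal/mol barrier in free energy (low modes after Grimme, 1 M) above the separated molecules at ωB97M-V/def2-TZVP//B3LYP-D3(BJ)/def2-SVP in the gas phase.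

The level of theory remains to be varied: with the saddle point and the minima on both sides kept as optimised at B3LYP-D3(BJ)/def2-SVP, the barrier in electronic energy above the separated molecules in the gas phase comes to 15.0 kcal/mol at B3LYP-D3(BJ)/def2-SVP, 22.2 kcal/mol at B3LYP/6-31G(d), 12.8 kcal/mol at B3LYP-D3(BJ)/6-31G(d), 14.8 kcal/mol at PBE0-D3(BJ)/def2-SVP and 20.7 kcal/mol at ωB97M-V/def2-TZVP. Against the level of the geometry, going from B3LYP-D3(BJ)/def2-SVP to B3LYP/6-31G(d)//B3LYP-D3(BJ)/def2-SVP, in electronic energy in the gas phase, raises the barrier, counted from the separated molecules, by 7.3 kcal/mol. With the dispersion term kept, going from B3LYP-D3(BJ)/def2-SVP to B3LYP-D3(BJ)/6-31G(d)//B3LYP-D3(BJ)/def2-SVP, in electronic energy in the gas phase, lowers the barrier, counted from the separated molecules, by 2.2 kcal/mol. For the other functional, going from B3LYP-D3(BJ)/def2-SVP to PBE0-D3(BJ)/def2-SVP//B3LYP-D3(BJ)/def2-SVP, in electronic energy in the gas phase, moves the barrier, counted from the separated molecules, by 0.2 kcal/mol, which counts as about the same.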